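Which bonds have to be made and broken in `C[C:7]#[N+:1][CH-:5][C:3](Oc1ccccc1)=[C:2](C)[CH3:8]>>C/[CH:7]=[N:1]/[CH:5]=[C:3](/Oc1ccccc1)[C:2](C)=[CH2:8]`? As drawn, from left to right, this step is a [1,6] shift of hydrogen from a methyl group, cis to the dipole on the far carbon of the vinyl group, to the nitrile carbon of a C-vinyl nitrile ylide, giving a 2-azatriene. Read the labels: H8-C7 forms, H8-C8 breaks, and H8 is the one atom that changes its partner. What does the reactant hold at the end that gives up H8? C8 is a methyl carbon on C2, and C2 carries a second methyl group. C2 stands in a double bond to C3, and C3 bears the phenoxy group, an oxygen with a phenyl ring on it. Next along the chain comes C5, a carbon with one hydrogen and the formal negative charge. C5 is joined to N1, which carries the formal positive charge and a triple bond to C7. And what sits at the end that receives H8? C7 bears a methyl group and that triple bond, and nothing else. What is new in the product? C7 now bears the former H8 beside its methyl group, and neither N1 nor C5 carries a formal charge. C8-C2 rises to a double bond, which leaves C8 as a methylene end. C3-C5 rises to a double bond, C2-C3 drops to a single bond, and N1-C7 drops from a triple to a double bond. Electronic energies in the gas phase, barriers from the reactant at its lowest located minimum; both levels on geometries from B3LYP-D3(BJ)/def2-SVP. At B3LYP/def2-SVP this step's barrier is 14.4 kcal/mol, at B3LYP-D3(BJ)/def2-SVP 13.4 kcal/mol: a move by -1.0 kcal/mol. For that change the class's median is -1.9 kcal/mol over 166 steps computed alike; eight of ten lie between -3.2 kcal/mol and -0.7 kcal/mol; this step lies inside that span. For a next step computed alike, put the B3LYP-D3(BJ)/def2-SVP barrier at the B3LYP/def2-SVP barrier plus the class's median, allowance 1.3 kcal/mol: the sum lay that near in eight of ten or more of the steps counted. With nothing added this step's barriers at B3LYP/def2-SVP and at B3LYP-D3(BJ)/def2-SVP lie 1.0 kcal/mol apart; once the median is added the distance is 0.9 kcal/mol (the sum: 12.5 kcal/mol): within the allowance. This step belongs to the 166 steps counted.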